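Start with the drawing: `O=[S@:2]1[O:1][CH2:4][CH:5]=[CH:8][C@@H:7]1c1ccccn1>>O=[S:2]=[O:1].c1ccc(/[CH:7]=[CH:8]/[CH:5]=[CH2:4])nc1`. The reactant is a ring of six atoms, running S2, O1, C4, C5, C8, C7 and back to S2, with a double bond between C5 and C8 and a second oxygen double-bonded to S2. In this member C7 carries a 2-pyridyl ring. The other member, `COC[C@@H:7]1[CH:8]=[CH:5][CH2:4][O:1][S@:2]1=O`, has the same ring with a methoxymethyl group on C7 in its place. Nothing else differs. The changed group sits directly on C7, an atom that loses a bond: C7-S2 breaks, and C4-O1 breaks in the same step. C7-C8 rises to a double bond, C5-C4 rises to a double bond, and C8-C5 drops to a single bond. O1-S2 rises to a double bond as well. What comes out is sulfur dioxide, `O=S=O`, and a diene, in the first member `C=C/C=C/c1ccccn1`.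

The forecaster reasoned that C7 would take on radical or cationic character as C7-S2 stretched. A 2-pyridyl ring should spread that character into its pi system. The forecaster thought that the conjugation between ring and diene in the product would already be felt at the transition state. A methoxymethyl group should offer no such conjugation, and its oxygen should pull slightly against cationic character at C7. The forecaster concluded that the 2-pyridyl member would have the lower barrier, and it guessed a size for the gap.

What follows is electronic energy at ωB97M-V/def2-TZVP on geometries from B3LYP-D3(BJ)/def2-SVP in the gas phase wherever nothing else is named, with each barrier counted from the reactant at its lowest located minimum. The order of the two members: the blind forecast that the 2-pyridyl member would have the lower barrier holds: the barrier in electronic energy above the reactant at its lowest located minimum at ωB97M-V/def2-TZVP//B3LYP-D3(BJ)/def2-SVP in the gas phase for the 2-pyridyl member, 23.8 kcal/mol, is lower than that for the methoxymethyl member, 25.9 kcal/mol. On the size of the difference, the blind forecast of 3.0 kcal/mol for the gap by which the 2-pyridyl member would lie below the other, both barriers taken in electronic energy above the reactant at its lowest located minimum at ωB97M-V/def2-TZVP//B3LYP-D3(BJ)/def2-SVP in the gas phase, came out 0.9 kcal/mol too large, which counts as a hit. From one member to the other in the calculation, the barrier in electronic energy above the reactant at its lowest located minimum at ωB97M-V/def2-TZVP//B3LYP-D3(BJ)/def2-SVP in the gas phase of the 2-pyridyl member lies 2.1 kcal/mol below that of the methoxymethyl member.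

Each member's saddle point can now be read bond by bond. The charges are IAO charges and the bond orders are of Wiberg's kind, in the IAO basis, at B3LYP-D3(BJ)/def2-SVP. The transition state is central in both members. The bond to ask about now is C7-S2, on the carbon that carries the changed group. Here the share of its change in bond order that C7-S2 has made at the transition state of the 2-pyridyl member, 58%, is larger than that at the transition state of the methoxymethyl member, 52%. The other breaking bond is C4-O1, at the opposite side of the sulfur-oxygen unit. For this bond, C4-O1 has covered 50% of the way to its product bond order at the transition state of the 2-pyridyl member, and C4-O1 has covered 55% of the way to its product bond order at the transition state of the methoxymethyl member.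

Then the leaving unit itself. The 2-pyridyl member shows 1.21 e on S2 at the transition state of the 2-pyridyl member and -0.64 e on O1. The methoxymethyl member shows 1.23 e on S2 at the transition state of the methoxymethyl member and -0.66 e on O1. On the carbon ends of the two breaking bonds, the two members are about the same in the charge on C7 and the charge on C4, all at the transition state.

Now the far side of the step, with sulfur dioxide and the diene apart: the reaction energy in electronic energy between the separate, relaxed molecules of the two sides at ωB97M-V/def2-TZVP//B3LYP-D3(BJ)/def2-SVP in the gas phase for the 2-pyridyl member, 5.8 kcal/mol, is lower than that for the methoxymethyl member, 8.7 kcal/mol. One last look at the barriers: the barrier in electronic energy above the reactant at its lowest located minimum at B3LYP-D3(BJ)/def2-SVP in the gas phase for the 2-pyridyl member, 16.0 kcal/mol, is lower than that for the methoxymethyl member, 20.7 kcal/mol.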